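The step is drawn as `C1CCC(C[CH:8]=[O+:6][BH3-:5])C1>>C1CCC(C[CH2:8][O:6][BH2:5])C1`. As drawn, from left to right, this step is a hydride shift from boron to carbon in the Lewis adduct of a borane and a carbonyl compound. The reactant is the adduct of borane with an aldehyde: the aldehyde carbon, C8, carries one hydrogen and a methylene group, and that methylene group joins C8 to a saturated five-membered carbon ring. C8 is double-bonded to O6, which bears a formal positive charge and is bonded to B5. B5 bears a formal negative charge and three hydrogens, one of them H5. H5 passes from B5 to C8: the B5-H5 bond breaks, the H5-C8 bond forms, and C8-O6 drops to a single bond. In the product, C8 is a methylene carbon and O6 links it to B5, which has two hydrogens and three neighbours in all; neither O6 nor B5 bears a formal charge. The structures are the gas-phase ones throughout, and a solvent model is laid on them in single-point calculations; one level serves throughout, B3LYP-D3(BJ)/def2-SVP, and the energies are electronic; the zero of every barrier is the reactant at its lowest located minimum. In a conductor-like polarizable continuum model of acetonitrile this step's barrier is 19.0 kcal/mol; in the SMD (solvation model based on density) continuum model of acetonitrile it is 19.7 kcal/mol; that makes a shift of +0.7 kcal/mol. With 257 steps of this class counted, the same change of model shifts the barrier by +0.6 kcal/mol in the median, and by +0.3 kcal/mol to +0.8 kcal/mol in eight of ten; this step, itself counted, lies within that span. As for a further step of this class, add 0.6 kcal/mol to its barrier in the conductor-like model of acetonitrile to estimate the one in the SMD model of acetonitrile, plus or minus 0.3 kcal/mol, the span's greatest distance from the median; such a margin leaves each model's own error aside. This step's barrier by the rule is 19.0 kcal/mol plus 0.6 kcal/mol, which is 19.6 kcal/mol; the calculation in the SMD model of acetonitrile gives 19.7 kcal/mol, a distance of 0.1 kcal/mol, inside the margin; the barrier in the conductor-like model of acetonitrile, left as it is, lies 0.7 kcal/mol from the value computed in the SMD model of acetonitrile.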